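Question: for the rearrangement `[H]/[N:9]=[CH:1]/C(=C)[C:8](C)([OH:6])[CH:4]=C>>C=C([CH:1]([NH2:9])[CH:4]=C)[C:8](C)=[O:6]`, how high is the barrier, and what does the transition state look like?

The forecaster pictured one cyclic group transfer on seeing the structures. The drawn structures give the frame for that. The reactant `[H]/[N:9]=[CH:1]/C(=C)[C:8](C)([OH:6])[CH:4]=C` carries a hydroxyl group, a methyl group and a vinyl group on C8, and an imine made of C1 and N9. The product `C=[CH:4][CH:1]([NH2:9])C(=C)[C:8](C)=[O:6]` carries a methyl ketone at C8 and an amino group on C1. Between the two pictures C8-C4 breaks and C1-C4 forms. Likewise O6-H6 breaks and N9-H6 forms. The carbon-oxygen bond C8-O6 rises to a double bond, and the imine bond C1-N9 drops to a single bond. The six reacting atoms H6, O6, C8, C4, C1 and N9 make up a ring at the transition state.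

The forecaster reasoned that breaking a carbon-carbon single bond would be the costly part. It thought that oxygen, as its hydrogen left, would push electrons into the new carbonyl group and so weaken the bond to the vinyl carbon. It reasoned that the imine nitrogen should accept the hydrogen readily and that the imine carbon should accept the vinyl carbon. The forecaster judged this help to be limited, and it expected the cyclic array with a migrating vinyl carbon to add to the cost. The barrier was guessed on these grounds. The forecaster thought that the product would gain a strong carbonyl group at the price of a weaker carbon-nitrogen double bond, so that the step should release some energy. From such a release and such a barrier it inferred that the transition state would be central, with the carbon-carbon bond stretched and with the hydrogen expected about equally shared between oxygen and nitrogen.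

Now the calculation, geometry first. The saddle point shows lengths of 2.36 Å for C1-C4 and 1.05 Å for N9-H6 and 2.06 Å for C8-C4 and 1.68 Å for O6-H6 at the transition state. For what follows, bond orders are Wiberg bond orders in the IAO basis and charges are IAO charges, at B3LYP-D3(BJ)/def2-SVP on the data set's geometries. On how far the hydrogen transfer has come: O6-H6 has made 85% of its change in bond order at the transition state, and N9-H6 has made 82% of its change in bond order. On the carbon transfer: C8-C4 has made 57% of its change in bond order, and C1-C4 has made 23% of its change in bond order. Over the whole set, on average the four forming and breaking bonds stand at 62% of their change in bond order. The calculation also gives O6 with a charge of -0.56 e and C4 with a charge of -0.26 e.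

For the energies, the level is B3LYP-D3/TZVP in the gas phase and the energies are given in electronic energy, unless something else is named; a barrier is counted from the reactant as the data set optimised it on its own. The energies are the RGD1 data set's own, at B3LYP-D3/TZVP; the set assigned the saddle point to this reaction with a trained classifier and reports no path followed from it at a DFT level; bond orders and charges are ours, at B3LYP-D3(BJ)/def2-SVP on the data set's geometries. The calculation gives a barrier of 52.3 kcal/mol in electronic energy at B3LYP-D3/TZVP in the gas phase (above the reactant as the data set optimised it on its own). Between the two sides it gives a reaction energy of -10.4 kcal/mol in electronic energy at B3LYP-D3/TZVP in the gas phase (between the molecules of the two sides, each as the data set optimised it on its own). For the back reaction it gives a reverse barrier of 62.7 kcal/mol in electronic energy at B3LYP-D3/TZVP in the gas phase (above the product as the data set optimised it on its own).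

The verdicts come guess by guess. On the barrier: the blind forecast of 35.0 kcal/mol for the barrier in electronic energy at B3LYP-D3/TZVP in the gas phase (above the reactant as the data set optimised it on its own) came out 17.3 kcal/mol too low. On the position of the transition state: the blind forecast that the transition state would be central does not hold: the transition state is late. On the breaking carbon-carbon bond: the blind forecast of 2.10 Å for C8-C4 at the transition state came out 0.04 Å too long, which counts as a hit. On the breaking bond from oxygen to hydrogen: the forecast of 1.20 Å for O6-H6 came out 0.48 Å too short.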